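On seeing `F/[CH:7]=[CH:1]/[CH:8]=[CH:4]/CCC/[CH:3]=[CH:9]/F>>F[C@@H:7]1[CH:1]=[CH:8][C@@H:4]2CCC[C@H:3]2[C@@H:9]1F`, the forecaster thought of one molecule with two reacting parts tied to each other. The step drawn here, read from left to right, is an intramolecular Diels-Alder reaction.

What can be read from the drawing alone? A conjugated chain runs through C7, C1, C8 and C4, and a separate double bond joins C3 and C9. C7 and C9 each bear a fluorine, and three methylene groups link C4 to C3. Two bonds form: C7-C9 closes a six-membered ring, and C4-C3 closes a five-membered ring. In the same step C1-C8 rises to a double bond, while C7-C1, C8-C4 and C9-C3 each drop to a single bond. The transition state in question is trans.

What must be weighed before a height can be named? The forecaster judged that neither partner would be strongly activated. It reasoned that each fluorine would help only modestly. It thought the tether would remove most of the cost of bringing the two ends together. It also expected the three-carbon chain to pay something in reaching the trans-fused geometry. The forecaster inferred a figure for the barrier from these opposing effects.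

Which distances should the saddle point show? The forecaster reasoned that the short tether would hold C4-C3 in place and bring that bond further along. It expected C7-C9 to lag, since it mistook the two fluorine-bearing carbons for the more encumbered pair and thought them less inclined to bond early, though a fluorine is in fact smaller than the alkyl chain on C4 and C3. Where on the path should the saddle point lie? The forecaster pictured both new bonds still well beyond their final lengths, with the chain having lost only part of its conjugation. It concluded that the transition state would be central.

Each of these questions needs a number, and each number needs a footing. For all that comes next, the level is ωB97M-V/def2-TZVP//B3LYP-D3(BJ)/def2-SVP in the gas phase, the energies are given in enthalpy and a barrier is counted from the reactant at its lowest located minimum, unless something else is named. How high is the climb? The calculation gives a barrier of 31.4 kcal/mol above the reactant at its lowest located minimum, in enthalpy at ωB97M-V/def2-TZVP//B3LYP-D3(BJ)/def2-SVP in the gas phase. The blind forecast of 28.0 kcal/mol for the barrier in enthalpy above the reactant at its lowest located minimum at ωB97M-V/def2-TZVP//B3LYP-D3(BJ)/def2-SVP in the gas phase was 3.4 kcal/mol too low. And where does the path end? Past the saddle point comes a reaction energy that comes to -33.9 kcal/mol between the reactant and the product, each at its lowest located minimum, in enthalpy at ωB97M-V/def2-TZVP//B3LYP-D3(BJ)/def2-SVP in the gas phase.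

Now the distances, one new bond at a time. The bond between the two fluorine-bearing carbons settles at C7-C9 measuring 1.55 Å at the product end of the path, and the optimised structure on the way there has C7-C9 measuring 2.24 Å at the transition state. The forecast of 2.45 Å for C7-C9 was 0.21 Å too long. The bond in the five-membered ring ends at C4-C3 measuring 1.54 Å at the product end of the path, and the same structure on the way has C4-C3 measuring 2.22 Å at the transition state. The forecast of 2.15 Å for C4-C3 was 0.07 Å too short, which counts as a hit.

How far has the bonding come at that point? Answering this takes bond orders and charges, and here the charges are IAO charges and the bond orders are of Wiberg's kind, in the IAO basis, at B3LYP-D3(BJ)/def2-SVP. The two new bonds stand at a C7-C9 bond order of 0.33 at the transition state and a C4-C3 bond order of 0.34. Within the old conjugated chain, the calculation has a C1-C8 bond order of 1.37, a C7-C1 bond order of 1.46 and a C8-C4 bond order of 1.49. The former double bond of the tethered end shows a C9-C3 bond order of 1.49. One carbon of the tether bond has C4 with a charge of -0.13 e at the reactant end of the path and C4 with a charge of -0.09 e at the transition state. Its partner has C3 with a charge of -0.17 e at the reactant end of the path and C3 with a charge of -0.16 e at the transition state.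

Is the bonding shared evenly between the two new bonds? The optimised structure carries a synchronicity of 1.00 at the transition state, and at the transition state, C7-C9 and C4-C3 are about equally far along. Along the path the bonds change in one stage. The two forming bonds have made 35% of their change in bond order on average at the transition state. Where does that put the transition state on the path? The blind forecast that the transition state would be central does not hold: this is an early transition state.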